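Let us read the board as drawn. One reactant is `C=[CH2:3]`, and its carbon C3 carries the hydrogen H3 and a double bond to the neighbouring methylene carbon. The other reactant is `C[N:2](C)[C:5](=O)O`. Its nitrogen N2 bears two methyl groups and is bonded to C5, and C5 in turn holds a carbonyl oxygen and a hydroxyl group. The products are `C=[CH:3][N:2](C)C` and `O=[CH:5]O`. Comparing the two sides, C5-H3 forms and N2-C3 forms, while C3-H3 breaks and N2-C5 breaks. The reacting atoms make a ring of four atoms at the transition state.

What would one say with the structures alone? The forecaster reasoned that neither partner offers a prepared reactive site. It reasoned that the lone pair on nitrogen is shared with the carbonyl group and that this sharing would have to be given up. The forecaster pictured H3 as a hydride-like unit reaching for the carbonyl carbon, and it thought that the vinylic carbon should be a poor place for nitrogen to attach. The forecaster judged that no group on either partner would ease these demands, so it expected a very costly barrier. For the geometry it expected H3 to sit between C3 and C5 but displaced toward C5, since the forecaster thought the vinylic bond to hydrogen would weaken as the carbonyl carbon pyramidalises. The forecaster inferred that the loss on C3-H3 would exceed the gain on C5-H3 as a share of bond order, so that the breaking bond would be further along.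

The energies are electronic energies at B3LYP-D3/TZVP in the gas phase, each side as the set optimised it, each molecule on its own: the energies and the saddle point come from the RGD1 data set, which assigned the saddle point to this reaction with a trained classifier and reports no path followed from it at a DFT level. Ours are the bond orders (Wiberg, IAO basis) and the IAO charges, at B3LYP-D3(BJ)/def2-SVP on the set's geometries.

We now look at the four sides of the ring, where the optimised structure has lengths of 1.69 Å for C5-H3 and 1.54 Å for N2-C3 and 1.30 Å for C3-H3 and 1.58 Å for N2-C5 at the transition state. For the forming bond to hydrogen, the forecast of 1.38 Å for C5-H3 is 0.31 Å shorter than the calculated value. The forecast of 1.45 Å for C3-H3 is 0.15 Å longer than the calculated value and counts as a hit. The guess that H3 would be displaced toward C5 does not hold, however, as it sits nearer C3. How far has each bond come in bond order? On the hydrogen side, C3-H3 has made 39% of its change in bond order, and C5-H3 has made 25% of its change in bond order. Turning to these two as a pair: the blind forecast that C3-H3 would be further along than C5-H3 at the transition state has the numbers leaning in its favour: they put C3-H3 ahead, though not by enough on every measure for a firm call. On the nitrogen side, N2-C3 has made 71% of its change in bond order at the transition state, and N2-C5 has made 38% of its change in bond order. Within the ring, at the transition state, C5-H3 is less advanced than N2-C3. Where does that place the whole picture? On average the four forming and breaking bonds stand at 43% of their change in bond order at the transition state, and the saddle point is central.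

Now the energies. The calculation finds a barrier of 83.6 kcal/mol above the separate reactants. As to that height, the blind forecast of 80.0 kcal/mol for the barrier lies 3.6 kcal/mol under the calculated value. Next comes a reaction energy of 17.2 kcal/mol. For the way back we read a reverse barrier of 66.4 kcal/mol above the separate products.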